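The question: for `CCC(=O)[C:8]1=[C:9](C(F)(F)F)[N:7](C)[C:6](=[O:4])[C:5]1=O>>CCC(=O)[C:8](/[C:9](C(F)(F)F)=[N:7]/C)=[C:5]=O.[C-:6]#[O+:4]`, how high is the barrier, how long are the bonds that break at the transition state, and where along the path does that transition state lie?

The forecaster could see the structures, the bonds that change, the level and the medium, and it could see no number of the calculation. The step drawn here, read from left to right, is a loss of carbon monoxide from a pyrrole-2,3-dione to an imidoylketene.

The reactant `CCC(=O)[C:8]1=[C:9](C(F)(F)F)[N:7](C)[C:6](=[O:4])[C:5]1=O` is built on a five-membered ring. Its ring atoms, in order, are N7, C6, C5, C8 and C9. N7 bears a methyl group, C6 and C5 are carbonyl carbons, C8 bears a propanoyl group and C9 bears a trifluoromethyl group. In the step N7-C6 and C6-C5 break, and C6 leaves with O4 as the carbon monoxide `[C-]#[O+]`. What stays behind is the open chain `CCC(=O)[C:8](=[C:5]=O)/[C:9](=[N:7]/C)C(F)(F)F`, in which C5 is the ketene carbon on C8, and C9 and N7 form an imine. In the drawing, C5-C8 rises to a double bond, N7-C9 rises to a double bond, C6-O4 rises to a triple bond and C8-C9 drops to a single bond.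

The forecaster reasoned that the link between the two carbonyl carbons would be weak, and that its rupture would create the ketene. It expected that bond to be stretched far at the transition state. The forecaster judged N7-C6 to be an amide bond whose nitrogen lone pair would keep feeding C6, so that bond should cling and stretch only moderately. The forecaster pictured the departing fragment pivoting toward nitrogen. It reasoned that the acyl and trifluoromethyl groups would stabilize the developing ketene and imine and would lower the barrier somewhat. It argued that breaking both ring bonds to release carbon monoxide would still have to be paid for, and it judged the barrier from that balance. The forecaster concluded that one bond nearly gone and the other largely intact would place the saddle at the centre of the path.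

Now the calculation. The path has a single stage. The computed path runs from N7-C6 measuring 1.40 Å at the reactant end of the path to N7-C6 measuring 2.13 Å at the transition state. The forecast of 1.72 Å for N7-C6 was 0.41 Å too short. For the carbon-carbon ring bond, the optimised structures have C6-C5 measuring 1.56 Å at the reactant end of the path and C6-C5 measuring 2.15 Å at the transition state. The forecast of 2.05 Å for C6-C5 was 0.10 Å too short, which counts as a hit.

Lengths give way to bond orders and charges. By bond order is meant the Wiberg bond order in the IAO basis, by charge the IAO charge, at B3LYP-D3(BJ)/def2-SVP. The bond order of N7-C6 at the transition state, 0.28, and that of C6-C5, 0.31, are about the same. Elsewhere in the molecule the calculation has an N7-C9 bond order of 1.77 at the transition state, a C5-C8 bond order of 1.43 and a C8-C9 bond order of 1.08. The departing fragment has a C6-O4 bond order of 2.36. On the departing carbon the charge runs from 0.38 e on C6 at the reactant end of the path to 0.23 e on C6 at the transition state. On the ketene carbon it runs from 0.31 e on C5 at the reactant end of the path to 0.42 e on C5 at the transition state.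

Next, the position of the saddle point on the path. N7-C6 has covered 77% of the way to its product bond order, and C6-C5 has covered 64% of the way to its product bond order. The two breaking bonds have made 70% of their change in bond order on average. The blind forecast that the transition state would be central does not hold: this is a late transition state.

The height of the path remains. Unless something else is named, an energy here is a free energy (low modes after Grimme, 1 M) at ωB97M-V/def2-TZVP on geometries from B3LYP-D3(BJ)/def2-SVP in the gas phase, and a barrier is counted from the reactant at its lowest located minimum. The overall step carries a 10.8 kcal/mol reaction energy in free energy (low modes after Grimme, 1 M) between the separate, relaxed molecules of the two sides at ωB97M-V/def2-TZVP//B3LYP-D3(BJ)/def2-SVP in the gas phase. Going from the gas phase to the SMD (solvation model based on density) continuum model of toluene at B3LYP-D3(BJ)/def2-SVP, in electronic energy, raises the barrier, counted from the reactant at its lowest located minimum, by 3.4 kcal/mol. Going from the gas phase to the SMD (solvation model based on density) continuum model of acetonitrile at B3LYP-D3(BJ)/def2-SVP, in electronic energy, raises the barrier, counted from the reactant at its lowest located minimum, by 5.1 kcal/mol. For the free-energy barrier itself, the barrier in free energy (low modes after Grimme, 1 M) above the reactant at its lowest located minimum in the gas phase, always with the saddle point and the minima on both sides as optimised at B3LYP-D3(BJ)/def2-SVP, comes to 40.2 kcal/mol at B3LYP-D3(BJ)/def2-SVP, 38.1 kcal/mol at B3LYP/6-31G(d), 34.7 kcal/mol at B3LYP-D3(BJ)/def2-TZVP, 47.6 kcal/mol at PBE0-D3(BJ)/def2-SVP and 37.4 kcal/mol at ωB97M-V/def2-TZVP. The blind forecast of 32.0 kcal/mol for the barrier in free energy (low modes after Grimme, 1 M) above the reactant at its lowest located minimum at ωB97M-V/def2-TZVP//B3LYP-D3(BJ)/def2-SVP in the gas phase was 5.4 kcal/mol too low.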